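As drawn in `CC(=O)/[CH:6]=[N+:3](\C)[CH2-:4].C[CH:8]=[CH2:5]>>CC(=O)[C@H:6]1[N:3](C)[CH2:4][C@H:8](C)[CH2:5]1`, an acetyl group sits on C6, a methyl group sits on N3, and C4 carries two hydrogens and nothing else. These three atoms make up the reacting unit of an azomethine ylide: C6 is double-bonded to N3, N3 bears a formal positive charge, and C4, a methylene end, bears a formal negative charge. The other reactant is propene, `[CH2:5]=[CH:8]C`, whose double bond joins C8, which carries a methyl group and one hydrogen, to C5, a methylene end with no group on it. Each partner thus offers one substituted end and one unsubstituted end. The product as drawn, `CC(=O)[C@H:6]1[N:3](C)[CH2:4][C@H:8](C)[CH2:5]1`, tells which ends meet: C6 is joined to C5, and C4 to C8. So two bonds form, C6-C5 and C4-C8, and C5-C8 and C6-N3 each drop to a single bond. The product holds a five-membered ring of N3, C4, C8, C5 and C6, and no atom in it bears a formal charge. Within that ring N3 stands between C4 and C6, while C5 stands between the acetyl-bearing C6 and the methyl-bearing C8. N3 is now a neutral ring nitrogen bonded to three carbons: C4, C6 and its methyl carbon. C6 and C8 are the two stereocentres of the product, each with one hydrogen. The path from the reactants to this ring runs through one transition state, and its shape is exo, with the acetyl carbonyl s-cis to the reacting C6-N3 double bond.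

Energies are electronic, at B3LYP-D3(BJ)/def2-SVP; the barrier is counted from the complex of the two partners; each number in a solvent rests on single points at the gas-phase geometries and is set against the gas phase; 0.5 kcal/mol or less counts as about the same. For this step the calculation arrives at a barrier of 6.5 kcal/mol in the gas phase. The acetyl group on C6 stays intact across the step, its carbonyl drawn the same way in reactant and product. With the conductor-like model, acetonitrile raises the barrier by 1.6 kcal/mol; toluene raises it by 0.8 kcal/mol. With SMD, acetonitrile raises the barrier by 1.3 kcal/mol; toluene raises it by 0.6 kcal/mol. On the propene side, the methyl group stays on C8 in the product as drawn. For each solvent the two continuum models, the conductor-like one and SMD, give barriers within 0.5 kcal/mol of each other. The charges are IAO charges. The labelled atoms are C6, N3 and C4 of the ylide and C5 and C8 of propene; at them C6-C5 and C4-C8 form, and C5-C8 and C6-N3 each drop to a single bond. The labelled atoms bear 0.14 e less charge, whatever its sign, at the transition state than at the reactant end of the path. Take 100 steps computed alike whose labelled atoms bear over 0.10 e less charge, signs aside, at the transition state: acetonitrile in the conductor-like model lowers the barrier in 31 of them, leaves it about the same in 36 and raises it in 33; this step is among the 33 with the higher barrier; in SMD acetonitrile raises this step's barrier.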